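Groups on the reacting atoms, straight from the drawing: two methyl groups and a hydrogen on boron, a furan ring and a methylene end on nitrogen: `C[BH-:5](C)[N+:3](c1ccoc1)=[CH2:9]>>C[B:5](C)[N:3](c1ccoc1)[CH3:9]`. The step drawn here, read from left to right, is a hydride shift from boron to carbon in the Lewis adduct of a borane and an imine. The step starts from the Lewis adduct of the borane and the imine, and the B-N bond stays; the saddle point and the path are computed here for that adduct alone, in the gas phase. As drawn, the reactant is a neutral molecule with two formal charges, minus on B5 and plus on N3. B5 has four bonds, one of them to N3 and one to H5. N3 has a double bond to C9 and single bonds to B5 and to the furan ring. The ring has five atoms, one of them oxygen, and the ring carbon bound to N3 is not a neighbour of that oxygen. The methylene end C9 holds two hydrogens. One bond breaks and one forms: B5-H5 breaks, and H5-C9 is the new bond. C9-N3 drops to a single bond. New in the product is a methyl group on N3, made of C9 with the former H5 and the two hydrogens it already had; B5 now bears three bonds, and neither B5 nor N3 carries a formal charge. In this class one molecule passes through the saddle point; level, geometries and harmonic frequencies: B3LYP-D3(BJ)/def2-SVP, gas phase; both barriers count from the reactant at its lowest located minimum. Zero-point energy is what a molecule's vibrations keep at absolute zero; a barrier takes in its change from starting point to saddle point. For this step the calculation gives 25.6 kcal/mol in electronic energy and 23.9 kcal/mol with zero-point energy: its correction is -1.7 kcal/mol. 108 steps of the class are counted: their median correction is -1.4 kcal/mol, and four of five run from -1.7 kcal/mol to -0.9 kcal/mol; this step's correction lies at the lower end of that range. Take 1.4 kcal/mol off a further step's electronic barrier to estimate its barrier with zero-point energy; of the class's counted steps at least four in five lay within the margin, 0.5 kcal/mol. Checked on this step itself: 24.2 kcal/mol from the rule, 23.9 kcal/mol from the calculation, a distance of 0.3 kcal/mol, inside the margin.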